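`CC(C)C/[CH:6]=[CH:9]/[CH2:7][SiH:4](C)C>>CC(C)C[C@H:6]([CH:9]=[CH2:7])[SiH:4](C)C`

`C[SiH:4](C)[CH2:7]/[CH:9]=[CH:6]/c1ccc(F)cc1>>C[SiH:4](C)[C@@H:6](c1ccc(F)cc1)[CH:9]=[CH2:7]`

As drawn, from left to right, either reaction is a 1,3-silyl shift of an allylsilane.

One group is swapped, and it sits on C6: the isobutyl member has an isobutyl group there, joined through its methylene carbon, and the 4-fluorophenyl member has a benzene ring with fluorine para to C6. Everything else in the two reactants is the same. Each is an allylsilane. Si4 bears a hydrogen and two methyl groups and is bonded to the methylene carbon C7; C7 is bonded to C9, and C9 is joined to C6 by a trans double bond.

Both reactions change the same atoms, so one note covers them. Si4-C6 forms and Si4-C7 breaks: silicon moves from one end of the allyl unit to the other, and C9, the middle carbon, never takes a bond to it. C7-C9 rises to a double bond, and C9-C6 drops to a single bond. The varied group stands directly on a reacting atom, the carbon that gains silicon. In each product, C6 is a stereocentre carrying hydrogen, the dimethylsilyl group, the varied group and a vinyl group made of C9 and C7, now a methylene end.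

Each structure is the one optimised in the gas phase, with the solvent model added by a single-point calculation; which barrier is the lower is said only for gaps over 1.0 kcal/mol; the numbers compared are electronic energies at B3LYP-D3(BJ)/def2-SVP; for either member a barrier is the height above the reactant at its lowest located minimum.

In the gas phase, the isobutyl member has a barrier of 51.3 kcal/mol and the 4-fluorophenyl member one of 48.6 kcal/mol: the two lie 2.7 kcal/mol apart, and the 4-fluorophenyl member has the lower barrier.

The isobutyl member comes to a barrier of 51.0 kcal/mol in a conductor-like polarizable continuum model of toluene, the 4-fluorophenyl member to one of 47.8 kcal/mol; the gap is 3.2 kcal/mol, and the lower barrier is the 4-fluorophenyl member's.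

Set against the gas phase, the conductor-like model of toluene moves the isobutyl member's barrier by -0.3 kcal/mol and the 4-fluorophenyl member's by -0.8 kcal/mol; with its sign, as the 4-fluorophenyl member's barrier less the isobutyl member's, the gap reads -2.7 kcal/mol and then -3.2 kcal/mol: a move of 0.5 kcal/mol.

Among 257 counted pairs that 198 reactions of the class form, the same change of medium moves a barrier by 0.6 kcal/mol in the median and a pair's gap by 0.2 kcal/mol, sizes without sign; eight of ten gaps move by 0.5 kcal/mol or less; 166 of the pairs have a gap that is called in the gas phase: in the conductor-like model of toluene the order is kept in 162 of these, turned round in none and too close to call in 4; this pair is one of those counted.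

Where a further pair of the class comes in, what the gap is in the gas phase serves as the estimate in the conductor-like model of toluene, and eight of ten stay within 0.5 kcal/mol of that; a single barrier is another matter: its median move, 0.6 kcal/mol, is at least twice the gap's, 0.2 kcal/mol; the 0.5 kcal/mol comes from the spread of the gaps' moves and says nothing of the error of the continuum model.

With 0.5 kcal/mol, the move of this pair's gap lies within the allowance of 0.5 kcal/mol; the order of the two holds, with the 4-fluorophenyl member the lower in the gas phase as in the conductor-like model of toluene.

How often such an estimate holds was counted on some computed cases of the class; for further cases it may hold less often.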